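`CC(=O)[CH:1]=[N+:3]=[N-:5].CC(=O)N[C:4](C)=[CH2:6]`

Take nothing on trust; begin with what has to change. Two bonds form, C1-C4 and N5-C6. The reaction is `CC(=O)[CH:1]=[N+:3]=[N-:5].CC(=O)N[C:4](C)=[CH2:6]>>CC(=O)N[C@@:4]1(C)[C@@H:1](C(C)=O)[N:3]=[N:5][CH2:6]1`. One partner is `CC(=O)[CH:1]=[N+:3]=[N-:5]`, a chain of three reacting atoms: C1 carries a hydrogen and an acetyl group, N3 is drawn with a positive formal charge, N5 with a negative one. The other partner is `CC(=O)N[C:4](C)=[CH2:6]`: C4 carries a methyl group and the nitrogen of an acetamide group, and C6 is a methylene end. In the product `CC(=O)N[C@@:4]1(C)[C@@H:1](C(C)=O)[N:3]=[N:5][CH2:6]1`, C1 is joined to C4 and N5 to C6, so a ring of five atoms closes. As drawn, C1-N3 drops to a single bond and C4-C6 drops to a single bond. The acetyl group on C1 and the acetamide group on C4 end up on neighbouring ring atoms.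

What has to be known? How high is the climb? Where on the path does the transition state lie? How far has each new bond come at a given point? Does the path pass through any intermediate?

Words need fixing ahead of any number. On the electronic quantities, charges are IAO charges and bond orders are Wiberg bond orders in the IAO basis. On the energies, energies are given in electronic energy at B3LYP-D3(BJ)/def2-SVP in the gas phase, unless something else is named, and a barrier is counted from the complex of the two partners.

The place to start looking is the reactant end, at the two gaps that the new bonds have to span. There, 2% into the stretch of the path in which the bonds change, the electronic energy at B3LYP-D3(BJ)/def2-SVP in the gas phase stands at 13.4 kcal/mol above the complex of the two partners; C1-C4 is 2.70 Å long (bond order 0.05), N5-C6 is 2.47 Å long (0.07).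

What does a sceptic ask next? Whether the ring closes in one go or rests somewhere on the way. According to the computed path, the path runs in one stage.

Then the position of the top. Along the same stretch, the transition state comes at 43% of the stretch of the path in which the bonds change. Counting positions is one measure, and the bond changes themselves are another. On that measure, judged by how far the bond changes have come, the transition state is early.

Now look again at the same two gaps, this time at the middle of the stretch, and read lengths and bond orders side by side. Here, 50% into the stretch of the path in which the bonds change, the electronic energy at B3LYP-D3(BJ)/def2-SVP in the gas phase stands at 25.2 kcal/mol above the complex of the two partners; C1-C4 is 2.23 Å long (bond order 0.40), N5-C6 is 1.99 Å long (0.54).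

How does each new bond stand against its own whole change? For the carbon-carbon bond, C1-C4 reaches half of its change at 55% of the stretch of the path in which the bonds change. For the nitrogen-carbon bond, N5-C6 reaches half of its change at 47% of that stretch.

There remains the height, and the question of how much it depends on the method that is asked. The path's own geometry level yields a barrier of 25.8 kcal/mol in electronic energy above the complex of the two partners at B3LYP-D3(BJ)/def2-SVP in the gas phase. A single-point energy on the same geometries puts beside it a barrier of 29.3 kcal/mol in electronic energy above the complex of the two partners at ωB97M-V/def2-TZVP//B3LYP-D3(BJ)/def2-SVP in the gas phase.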